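In `CC(C)[N-:6]/[N+:1](C)=[N:8]/C.Cl[C:9]#[CH:7]>>CC(C)[N:6]1[N:1](C)[N:8](C)[CH:7]=[C:9]1Cl`, two bonds have to be made, N8-C7 and N6-C9, and no bond has to break. The step drawn here, read from left to right, is a 1,3-dipolar cycloaddition of an azimine to an alkyne. The azimine `C/[N:8]=[N+:1](\C)[N-:6]C(C)C` is an open chain of three nitrogens, N6, N1 and N8. N6 is the negative end as drawn: it carries the formal minus charge and an isopropyl group. N1, the middle nitrogen, carries the formal plus charge and a methyl group, and it is double-bonded to N8, which has a methyl group of its own. The alkyne `[CH:7]#[C:9]Cl` is chloroacetylene: C9 carries the chlorine and C7 the hydrogen, with a triple bond between them. The new bond N8-C7 joins the methyl-bearing end of the chain to the hydrogen-bearing alkyne carbon, and the new bond N6-C9 joins the isopropyl-bearing nitrogen to the chlorine-bearing carbon. The product `CC(C)[N:6]1[C:9](Cl)=[CH:7][N:8](C)[N:1]1C` is a neutral five-membered ring of three nitrogens and two carbons, in the order N6, N1, N8, C7, C9. N8-N1 drops to a single bond there, and C7-C9 is a double bond in the ring. Both levels are run on one set of geometries, from B3LYP-D3(BJ)/def2-SVP; each reaction energy is taken between the separate, relaxed molecules of the two sides; electronic energies in the gas phase are used throughout. This step's reaction energy is -62.0 kcal/mol at B3LYP-D3(BJ)/def2-SVP and -53.7 kcal/mol at B3LYP-D3(BJ)/def2-TZVP, a shift of +8.3 kcal/mol. For this class (413 counted steps), shifts run from +7.8 kcal/mol to +11.4 kcal/mol in eight cases of ten, with a median of +9.5 kcal/mol; this step is among those counted and lies inside that span. As to a further step of the class, the reaction energy at B3LYP-D3(BJ)/def2-TZVP is estimated as the one at B3LYP-D3(BJ)/def2-SVP plus 9.5 kcal/mol, give or take 1.9 kcal/mol, that span's farthest reach from its median; the margin is on the shift between the two levels alone, not on how accurate either level is. This step by the rule: -62.0 kcal/mol plus 9.5 kcal/mol comes to -52.5 kcal/mol; at B3LYP-D3(BJ)/def2-TZVP the calculation gives -53.7 kcal/mol, a gap of 1.2 kcal/mol, inside the margin.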